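The bonds to be made and broken stand between the labelled atoms of `CCC[C:4]1=[CH:9][C@H:6]2[CH2:8][CH2:10][C@@H:11]1[C:7](C#N)=[C:3]2C#N>>CCC[c:4]1[cH:9][cH:6][c:3](C#N)[c:7](C#N)[cH:11]1.[CH2:8]=[CH2:10]`. As drawn, from left to right, this step is a retro-Diels-Alder loss of an alkene from a bicyclooctadiene to an arene.

C6-C8 and C11-C10 break, and no bond forms between atoms that start apart. The remaining changes run along atoms that are already joined. C10-C8 rises to a double bond, and C8 and C10 become the two methylene ends of ethene. C6-C9, C6-C3, C4-C11 and C11-C7 gain double-bond character. C9-C4 and C7-C3 are drawn as double bonds in the reactant and as bonds of an arene ring in the product.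

The reactant has two bridgehead carbons, C6 and C11, each bearing one hydrogen. Three bridges of two carbons join them. One bridge is C8 and C10, two methylene carbons on a single bond; this is the part that departs. The second is C9 and C4: C9 bears a hydrogen, and C4 bears a straight propyl chain. The third is C3 and C7, and each of these two carbons bears a cyano group, so the two cyano groups stand on neighbouring carbons. The atoms C6, C9, C4, C11, C7 and C3 make up a six-membered ring in the reactant, closed through both unsaturated bridges.

What is new in the products is a benzene ring on those six atoms, with C6 and C11 cut from the methylene carbons and bearing one hydrogen each, and a free molecule of ethene.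

Both barriers are electronic energies in the gas phase, counted from the reactant at its lowest located minimum, on geometries from B3LYP-D3(BJ)/def2-SVP. This step's barrier reads 31.4 kcal/mol at B3LYP-D3(BJ)/def2-SVP and 37.2 kcal/mol at ωB97M-V/def2-TZVP, a move by +5.8 kcal/mol. Eight of ten of the 78 steps of its class computed alike show a move between +6.0 kcal/mol and +8.0 kcal/mol, with a median of +6.8 kcal/mol: this step lies under the lower end of that span. In eight of ten or more of these steps the class's median, added to the barrier at B3LYP-D3(BJ)/def2-SVP, gave the barrier at ωB97M-V/def2-TZVP to within 1.2 kcal/mol: on a next step of the class computed alike allow for that much. For this step too the sum came within the allowance: 38.2 kcal/mol, 1.0 kcal/mol from its barrier at ωB97M-V/def2-TZVP.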